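Student: In `C[CH-:4]/[NH+:9]=[N:5]/[CH:3](C)C>>C[CH2:4][NH:9][N:5]=[C:3](C)C`, how does the hydrogen get from one carbon to the other, and what does the trip cost?

Tutor: Let us begin with the bonds themselves. C4-H3 forms and C3-H3 breaks. That is the whole list of bonds made and broken, and it is worth seeing where these atoms stand in the drawing. The reactant is `C[CH-:4]/[NH+:9]=[N:5]/[CH:3](C)C`. C4 is the carbon with the formal negative charge; it carries a methyl group and is bonded to N9, which has the formal positive charge and a hydrogen of its own. N9 is doubly bonded to N5, and N5 is singly bonded to C3, the carbon that holds two methyl groups and H3. The chain that links the two carbons is therefore C4, N9, N5, C3, and H3 has to pass from one end of this chain to the other.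

Now look at the product, `C[CH2:4][NH:9][N:5]=[C:3](C)C`. The former H3 sits on C4, both formal charges are gone, the two nitrogens are joined by a single bond, and C3-N5 rises to a double bond. One atom moves, and the multiple bond in the chain is drawn in a new place.

This leaves several things open. How many stages does the path have? Where on it does the transition state lie? How high is the barrier? And where is H3, between its two carbons, at chosen points along the way?

Two conventions are needed for the walk. For the bonds, bond orders are Wiberg bond orders in the IAO basis and charges are IAO charges. For the energies, barriers are counted from the minimum at the reactant end of the path; unless something else is named they are given in electronic energy, in the gas phase, at B3LYP-D3(BJ)/def2-SVP.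

As for the shape of the route, the path has a single stage.

We start at the reactant end of the stretch and look at H3 and its two carbon neighbours: at 4% of the stretch of the path in which the bonds change the electronic energy at B3LYP-D3(BJ)/def2-SVP in the gas phase is 41.0 kcal/mol above the minimum at the reactant end of the path, with C4-H3 at 2.22 Å (bond order 0.05), C3-H3 at 1.14 Å (0.86).

Next we ask where the top is. In the calculation, the transition state comes at 49% of the stretch of the path in which the bonds change, and judged by how far the bond changes have come, the transition state is central.

For the two bonds to H3, each has its own midpoint of change on the path. The computed bond orders say that C3-H3 is half changed at 52% of the stretch of the path in which the bonds change, and that C4-H3 is half changed at 58% of that stretch.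

Beyond the top, the thing to look at is again the pair of distances from H3 to C3 and to C4, now on the product side: at 80% of the stretch of the path in which the bonds change the electronic energy at B3LYP-D3(BJ)/def2-SVP in the gas phase is 38.2 kcal/mol above the minimum at the reactant end of the path, with C4-H3 at 1.43 Å (bond order 0.75), C3-H3 at 1.85 Å (0.14).

What remains is the cost you asked about. The optimised saddle point stands for a barrier of 55.7 kcal/mol in electronic energy above the minimum at the reactant end of the path at B3LYP-D3(BJ)/def2-SVP in the gas phase. A single-point energy on the same geometries yields a barrier of 54.9 kcal/mol in electronic energy above the minimum at the reactant end of the path at ωB97M-V/def2-TZVP//B3LYP-D3(BJ)/def2-SVP in the gas phase.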